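Notes to self on a pair of vinyl shifts. What the drawings show: in `C=[CH:9][C:3](=O)/[CH:2]=[CH:4]\N` the vinyl carbon C9 is bonded to the carbonyl carbon C3, C3 is bonded to C2, and C2 is double-bonded to C4, which bears the amino group. In the product `C=[CH:9][C@@H:4](N)[CH:2]=[C:3]=O` C9 sits on C4, and C3 has become the middle carbon of a ketene unit. Read as bond changes: C4-C9 forms, C3-C9 breaks, C3-C2 rises to a double bond, and C2-C4 drops to a single bond. The reacting atoms C9, C3, C2 and C4 make a ring of four atoms at the transition state.

The second member is `C=[CH:9][C:3](=O)/[C:2](C)=[CH:4]\N`, giving `C=[CH:9][C@H:4](N)[C:2](C)=[C:3]=O`. The one change is hydrogen to methyl on C2. C2 takes no part in the forming or the breaking bond. It is the neighbour of both C3 and C4, and it belongs to the two bonds whose order changes.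

What would one expect from the structures alone? The forecaster reasoned that the methyl group would raise the reactant a little by donating into the enamine and carbonyl parts. The forecaster argued that an alkyl group on the ketene carbon should stabilise the cumulated system, and that the ketene character developing at the transition state should share in that benefit. It thought that any cost of packing the methyl group near the migrating vinyl group would be minor, since C2 was pictured as a ring member only. Weighing these, the forecaster expected the methyl member to come out with the lower barrier by a small margin.

Conventions before any energy: energies are given in electronic energy at B3LYP-D3/TZVP in the gas phase, unless something else is named, and a barrier is counted from the reactant as the data set optimised it on its own. The energies are the RGD1 data set's own, at B3LYP-D3/TZVP; the set assigned each saddle point to its reaction with a trained classifier and reports no path followed from any of them at a DFT level; bond orders and charges are ours, at B3LYP-D3(BJ)/def2-SVP on the data set's geometries.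

On which member has which barrier: the blind forecast that the methyl member would have the lower barrier holds: the barrier in electronic energy at B3LYP-D3/TZVP in the gas phase (above the reactant as the data set optimised it on its own) for the hydrogen member, 73.4 kcal/mol, is higher than that for the methyl member, 70.4 kcal/mol. For the difference the calculation gives that the barrier in electronic energy at B3LYP-D3/TZVP in the gas phase (above the reactant as the data set optimised it on its own) of the methyl member lies 3.0 kcal/mol below that of the hydrogen member. On the size of that gap: the blind forecast of 1.5 kcal/mol for the gap by which the methyl member would lie below the other, both barriers taken in electronic energy at B3LYP-D3/TZVP in the gas phase (above the reactant as the data set optimised it on its own), came out 1.5 kcal/mol too small, which counts as a hit.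

Now the two saddle points side by side. For reading them, bond orders are Wiberg bond orders in the IAO basis, at B3LYP-D3(BJ)/def2-SVP on the data set's geometries. On position, the transition state is central in both members. For the bonds C4-C9 and C3-C9 taken one at a time, the calculation finds that the two members are about the same in the mean share of their change in bond order that the two forming and breaking bonds have made, the share of its change in bond order that C4-C9 has made, the share of its change in bond order that C3-C9 has made and the synchronicity, all at the transition state.

Then the product side, where the methyl group sits on the ketene unit: the reaction energy in electronic energy at B3LYP-D3/TZVP in the gas phase (between the molecules of the two sides, each as the data set optimised it on its own) for the hydrogen member, 24.6 kcal/mol, is higher than that for the methyl member, 22.6 kcal/mol.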